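Notes to self, starting at the reactant end, with every bond still as drawn on the left: `CCC[C:7]#[N+:8][S-:6].c1coc([CH:1]=[O:5])n1>>CCC[C:7]1=[N:8][S:6][C@@H:1](c2ncco2)[O:5]1`. The left partner, `CCC[C:7]#[N+:8][S-:6]`, is a three-atom chain of C7, N8 and S6 with a propyl group on C7. C7 is triple-bonded to N8, N8 carries the formal plus charge, and S6, bonded to N8, carries the formal minus charge. The right partner, `[O:5]=[CH:1]c1ncco1`, has its carbonyl group at C1 and O5, with C1 double-bonded to O5 and holding one hydrogen. The other substituent on that carbon is a five-membered ring with one oxygen and one nitrogen in it, drawn alike on both sides.

As drawn, from left to right, this step is a 1,3-dipolar cycloaddition of a nitrile sulfide to a carbonyl group.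

Reading the two sides against each other, two bonds form: C7-O5 and S6-C1. So O5 ends up on the carbon that holds the propyl group, and S6 ends up on the carbon that holds the ring. O5-C1 drops to a single bond. C7-N8 is drawn triple on the left and double on the right. The formal charges on N8 and S6 are gone on the right. The product, `CCCC1=NS[C@@H](c2ncco2)O1`, holds a new five-membered ring, and the propyl group and the ring from the carbonyl partner both stay on as substituents.

Now the conventions for the path. Here the level is B3LYP-D3(BJ)/def2-SVP in the gas phase, energies are told in electronic energy and a barrier is measured from the complex of the two partners, save where something else is named. By bond order is meant the Wiberg bond order in the IAO basis, by charge the IAO charge.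

The two distances to watch on the climb are C7-O5 and S6-C1. At 25% of the stretch of the path in which the bonds change, the electronic energy at B3LYP-D3(BJ)/def2-SVP in the gas phase is 5.6 kcal/mol above the complex of the two partners, with C7-O5 at 2.22 Å (bond order 0.11), S6-C1 at 2.70 Å (0.20).

Where does the transition state lie? The transition state is reached at 46% of the stretch of the path in which the bonds change.

How high is that saddle point? The climb comes out as a barrier that comes to 8.6 kcal/mol in electronic energy above the complex of the two partners at B3LYP-D3(BJ)/def2-SVP in the gas phase. Right beside it stands a barrier that comes to 9.7 kcal/mol in electronic energy above the complex of the two partners at ωB97M-V/def2-TZVP//B3LYP-D3(BJ)/def2-SVP in the gas phase.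

Does this transition state count as early or late in its bonds? At the transition state the two forming bonds stand, on average, at 34% of their change in bond order; under 40% counts as early and over 60% as late, so it is early; the per cent of the stretch measures something else, the place on the way. Along the path the bonds change in one stage.

Beyond the saddle point, back to the same two contacts, C7-O5 and S6-C1. At 97% of the stretch of the path in which the bonds change, the electronic energy at B3LYP-D3(BJ)/def2-SVP in the gas phase is 15.8 kcal/mol below the complex of the two partners, with C7-O5 at 1.39 Å (bond order 0.98), S6-C1 at 2.07 Å (0.82).

The path goes on beyond the point at 97% of that stretch: the energy there is still 4.5 kcal/mol above the minimum at the product end of the path. The calculation gives a reaction energy that comes to -20.3 kcal/mol in electronic energy between the minima at the two ends of the path at B3LYP-D3(BJ)/def2-SVP in the gas phase. This step's reaction energy is better taken from ωB97M-V/def2-TZVP, which on the same geometries gives -30.2 kcal/mol.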